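Student: When someone quotes "the barrier" for this cycloaddition, which number do they mean?

Tutor: Let us look at the molecules before any number. In `COc1ccc(/[CH:2]=[N+:9](/C)[O-:8])cc1` the carbon C2 carries a methoxyphenyl ring, N9 carries a methyl group and a formal positive charge, and O8 carries the formal negative charge. In `FC(F)(F)[C:5]#[CH:1]` the carbon C5 bears the trifluoromethyl group, while C1 bears only a hydrogen. C2-C5 forms and O8-C1 forms, so a five-membered ring closes, as drawn in `COc1ccc([C@H:2]2[N:9](C)[O:8][CH:1]=[C:5]2C(F)(F)F)cc1`.

A forecaster who saw only these structures expected the nitrone to act as the electron donor. It reasoned that the trifluoromethyl group should make C1 the electrophilic end of the alkyne. The forecaster judged the pairing of O8 with C1 to be the electronically matched one, so that the climb should cost somewhat less than with an unactivated alkyne. The forecaster thought that the lost conjugation between the aryl ring and C2 would add some cost. For the reaction energy, the forecaster argued that two pi bonds would be traded for two sigma bonds, which should release a great deal of energy.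

Now the convention: energies are given in electronic energy at ωB97M-V/def2-TZVP//B3LYP-D3(BJ)/def2-SVP in the gas phase, unless something else is named, and a barrier is counted from the separated molecules. For this saddle point the calculation finds a 9.2 kcal/mol barrier in electronic energy above the separated molecules at ωB97M-V/def2-TZVP//B3LYP-D3(BJ)/def2-SVP in the gas phase. On the height of the climb, the blind forecast of 15.0 kcal/mol for the barrier in electronic energy above the separated molecules at ωB97M-V/def2-TZVP//B3LYP-D3(BJ)/def2-SVP in the gas phase lies 5.8 kcal/mol over the calculated value. The blind forecast of -40.0 kcal/mol for the reaction energy in electronic energy between the separate, relaxed molecules of the two sides at ωB97M-V/def2-TZVP//B3LYP-D3(BJ)/def2-SVP in the gas phase lies 14.0 kcal/mol over the calculated value.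

Next, the kind of energy. Going from electronic energy to electronic energy with zero-point energy at B3LYP-D3(BJ)/def2-SVP in the gas phase moves the barrier, counted from the separated molecules, by 0.9 kcal/mol, which counts as about the same. Going from electronic energy to enthalpy at B3LYP-D3(BJ)/def2-SVP in the gas phase moves the barrier, counted from the separated molecules, by 0.6 kcal/mol, which counts as about the same. The free energy is another matter, and here the same saddle point has a 21.5 kcal/mol barrier in free energy (harmonic, 1 atm) above the separated molecules at ωB97M-V/def2-TZVP//B3LYP-D3(BJ)/def2-SVP in the gas phase. In the treatment of low modes after Grimme, each vibration's entropy lies between that of a harmonic oscillator and that of a free rotor, closer to the rotor the softer the vibration is, while zero-point energy and enthalpy stay harmonic. With it the computed value is a 23.1 kcal/mol barrier in free energy (low modes after Grimme, 1 atm) above the separated molecules at ωB97M-V/def2-TZVP//B3LYP-D3(BJ)/def2-SVP in the gas phase. Changing the standard state as well leaves a 21.2 kcal/mol barrier in free energy (low modes after Grimme, 1 M) above the separated molecules at ωB97M-V/def2-TZVP//B3LYP-D3(BJ)/def2-SVP in the gas phase.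

Then the level of theory, on unchanged geometries: the barrier in electronic energy above the separated molecules in the gas phase, always with the saddle point and the minima on both sides as optimised at B3LYP-D3(BJ)/def2-SVP, comes to 4.6 kcal/mol at B3LYP-D3(BJ)/def2-SVP, 11.0 kcal/mol at M06-2X/def2-TZVP, 6.7 kcal/mol at ωB97X-D/def2-SVP, 12.4 kcal/mol at ωB97X-D/def2-TZVP and 9.2 kcal/mol at ωB97M-V/def2-TZVP.

The medium comes at the end. Going from the gas phase to a conductor-like polarizable continuum model of toluene at B3LYP-D3(BJ)/def2-SVP, in electronic energy, raises the barrier, counted from the separated molecules, by 1.7 kcal/mol. Going from the gas phase to a conductor-like polarizable continuum model of acetonitrile at B3LYP-D3(BJ)/def2-SVP, in electronic energy, raises the barrier, counted from the separated molecules, by 3.2 kcal/mol.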